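`N#C[C:8]#[N+:6][O-:1].COC(=O)[C:7]1=[CH:3]CCC1=O>>COC(=O)[C@:7]12C(=O)CC[C@H:3]1[O:1][N:6]=[C:8]2C#N`

`N#C[C:8]#[N+:6][O-:1].C[C:7]1=[CH:3]CCC1=O>>C[C@:7]12C(=O)CC[C@H:3]1[O:1][N:6]=[C:8]2C#N`

Read from left to right, both reactions drawn here are of one class: each is a 1,3-dipolar cycloaddition of a nitrile oxide to an alkene.

Both reactions use the same nitrile oxide: a cyano group sits on C8, C8 is joined to N6 by a triple bond, and N6 carries a positive charge and O1 a negative one. Both alkene partners are built on the same frame as well, a cyclopentenone: a five-membered carbon ring with a ketone and a C7-C3 double bond. C7 stands right next to the ketone carbon, and C3 carries one hydrogen.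

The bond changes are the same in the methoxycarbonyl member and the methyl member. Two bonds form, C8-C7 and O1-C3, and no bond breaks. C7-C3 drops to a single bond, and C8-N6, drawn triple in the nitrile oxide, is drawn double in the product.

The one change is the group on C7. The methoxycarbonyl member has a methoxycarbonyl group there, an ester joined through its carbonyl carbon, and the methyl member has a methyl group. The varied group therefore stands directly on a reacting atom, one that gains a bond, and it stays on C7 in the product.

Each product is a fused bicycle. A new five-membered ring of O1, N6, C8, C7 and C3 shares C7-C3 with the carbon ring, the cyano group stays on C8, and the ketone is untouched. C7 ends up with four carbon neighbours: the varied group, the ketone carbon, C3 and C8.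

No structure is optimised anew for either level: the geometries are those of B3LYP-D3(BJ)/def2-SVP; the kind of energy and the medium stay the same throughout: electronic energy, in the gas phase; which barrier is the lower is said only for gaps over 1.0 kcal/mol; both members' barriers are counted from the separated molecules.

At B3LYP-D3(BJ)/def2-SVP the barrier is 8.4 kcal/mol for the methoxycarbonyl member and 10.4 kcal/mol for the methyl member: the methoxycarbonyl member has the lower one, by 2.0 kcal/mol.

At ωB97M-V/def2-TZVP the calculation gives 11.9 kcal/mol for the methoxycarbonyl member and 14.0 kcal/mol for the methyl member: the methoxycarbonyl member has the lower one, by 2.1 kcal/mol.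

Set against B3LYP-D3(BJ)/def2-SVP, ωB97M-V/def2-TZVP moves the methoxycarbonyl member's barrier by +3.5 kcal/mol and the methyl member's by +3.6 kcal/mol; with its sign, as the methyl member's barrier less the methoxycarbonyl member's, the gap reads +2.0 kcal/mol and then +2.1 kcal/mol: a move of 0.1 kcal/mol.

With 781 pairs of 884 reactions of this class counted, barriers move by 4.8 kcal/mol in the median, gaps by 0.3 kcal/mol, each taken without its sign; in eight of ten pairs the gap moves by 0.6 kcal/mol at most; 445 of the pairs have a gap that is called at B3LYP-D3(BJ)/def2-SVP: at ωB97M-V/def2-TZVP the order is kept in 409 of these, turned round in none and too close to call in 36; this pair is among those counted.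

When a further pair of the class is taken up, the gap at B3LYP-D3(BJ)/def2-SVP carries over to ωB97M-V/def2-TZVP as it is, within 0.6 kcal/mol in eight cases of ten; a barrier by itself moves by 4.8 kcal/mol in the median, at least twice as far as a gap (0.3 kcal/mol); the 0.6 kcal/mol comes from the spread of the gaps' moves and holds nothing of the error of either level.

This pair's gap moves by 0.1 kcal/mol, within the 0.6 kcal/mol that eight of ten keep; and the order stands: the lower barrier is the methoxycarbonyl member's at B3LYP-D3(BJ)/def2-SVP and at ωB97M-V/def2-TZVP.

How often such an estimate holds was counted on some computed cases of the class; for further cases it may hold less often.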